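Here is the structure on the desk: `O=C(Nc1cccc2ccccc12)[CH2:3][N:5]1[CH2:1][CH2:8][N:9]([C:4]2=[N:6]CCC=N2)[CH2:7][CH2:2]1`. The student asks: what does it cost this ring to leave its chair? Start at the naphthalene end of the drawing. A naphthalene carbon holds the amide nitrogen, that nitrogen holds the carbonyl carbon, and the carbonyl carbon leads to the methylene C3. C3 is bonded to N5, and N5 is where the moving part begins. From N5 the path runs through C1, C8, N9, C7 and C2, then returns to N5. N9 also carries C4, a member of the dihydropyrimidine ring, and C4 is double-bonded to N6. The motion is a piperazine ring passing out of its chair. In the chair, C3 on N5 is equatorial. Structures and energies were taken from OrbMol v2, which is a neural network potential.

The forecaster began with the two different nitrogens in the ring, reasoning that N9 gave its lone pair into the carbon-nitrogen double bond at C4 toward N6 and therefore stayed almost planar. A flattened atom, it argued, already stood partway toward the torsions a twist form needed and paid less in eclipsing, which put both the barrier and the end energy a little below those of a plain saturated amine ring. It judged that the conjugation survived the motion, at the price of a little lost overlap and some crowding between the dihydropyrimidine ring and the hydrogens on C7 and C8. N5, in its view, stayed pyramidal, and the amide hydrogen leaned toward the N5 lone pair in a contact that depended on local rotation at C3 rather than on ring shape and therefore contributed little. The naphthyl group lay too far off to do anything beyond minor dispersion changes, and C3 moved to a pseudo-equatorial place in the twist form without any severe new clash. The end energy thus came down, for the forecaster, to intrinsic ring strain from eclipsing and flagpole-like contacts. The barrier it pictured as a half-chair-like passage with several bonds eclipsed, softened by the flattened N9.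

Now set that reasoning beside the calculation. A chair lies at the start and a twist-boat at the end. Follow the ring nitrogens along the path. The total of the bond angles around N5 goes from about 335° in the chair to 336° in the transition structure and to about 340° in the twist-boat. At the saddle point the tilt about N9-C4, counted from flat, comes to about 0°. The measure is gas-phase electronic energy, from the first minimum. The answer to the student's question is a saddle point 6.9 kcal/mol above the start. The barrier rests on a single starting conformer. On the barrier the forecaster named 9.5 kcal/mol, which is 2.6 kcal/mol too high. The second minimum sits 5.2 kcal/mol above the first. That leaves 1.7 kcal/mol for the reverse step. The potential imitates ωB97M-V/def2-TZVPD. On the end minus the start the forecaster named 5.4 kcal/mol, which is 0.2 kcal/mol too high. This is the first leg of a ring inversion; the way on to the other chair was not computed.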